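`CCC[C:3]1=[CH:6][C@H:4]2CC[C@@H:1]1[C:5]2=[O:8]`

C4-C5 and C1-C5 are the two bonds that have to break in `CCC[C:3]1=[CH:6][C@H:4]2CC[C@@H:1]1[C:5]2=[O:8]>>CCC[C:3]1=[CH:1]CC[CH:4]=[CH:6]1.[C-:5]#[O+:8]`, and no new bond has to form between atoms that start unbonded. The step drawn here, read from left to right, is a cheletropic loss of carbon monoxide from a cyclic ketone to a diene. What are you looking at on the left? A bicyclic ketone with three bridges between C1 and C4: the carbonyl carbon C5 alone, the alkene pair C3 and C6, and two methylene groups. C5 is double-bonded to O8, and its other two neighbours are C1 and C4. C1 and C4 each bear one hydrogen. C3 bears the propyl group, and C6 bears one hydrogen. And on the right? You have two molecules there: a six-membered ring with two carbon-carbon double bonds, and carbon monoxide, made up of C5 and O8. What changes in the ring? C3-C1 rises to a double bond, C4-C6 rises to a double bond, and C6-C3 drops to a single bond. C5-O8, drawn double in the ketone, is drawn triple in carbon monoxide, where C5 carries the negative formal charge and O8 the positive one. As its zero a barrier has the reactant at its lowest located minimum; barriers are told in electronic energy, at B3LYP-D3(BJ)/def2-SVP; the geometries are those optimised in the gas phase, and a solvent model enters by single-point energies on them. From the gas phase to a conductor-like polarizable continuum model of acetonitrile this step's barrier goes from 34.9 kcal/mol to 36.8 kcal/mol: a change of +1.9 kcal/mol. Looking at all 453 counted steps of this class, a median shift of +1.9 kcal/mol is found, and a span of +1.0 kcal/mol to +2.4 kcal/mol for eight of ten; this step belongs to those counted and lies within that span. Where a further step of this class comes in, add 1.9 kcal/mol to its barrier in the gas phase to estimate the one in the conductor-like model of acetonitrile, the margin being 0.9 kcal/mol (so far does the span reach from its median); the margin is as wide as the shift scatters in the class and says nothing of a model's accuracy. For the step at hand, 34.9 kcal/mol plus 1.9 kcal/mol gives 36.8 kcal/mol, the very value computed in the conductor-like model of acetonitrile, to the tenth; with nothing added the gap would be 1.9 kcal/mol.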